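Question: how does `C[CH:6]([CH3:9])[CH2:8]O[C:7](=[O:1])O` split into `C=CC` and `OC1(O)CO1`, how high is the climb, and where on the path do the bonds change?

Start with the structures as drawn. C6 is a tertiary carbon that carries a spectator methyl group, the methyl carbon C9 with its hydrogen H9, and the methylene C8. C8 is joined through an ester oxygen to C7, the carbon of the carbonate group. C7 also bears a hydroxyl group and the doubly bonded oxygen O1. The labelled reaction is `C[CH:6]([CH3:9])[CH2:8]O[C:7](O)=[O:1]>>C[CH:6]=[CH2:9].O[C:7]1([OH:1])O[CH2:8]1`. Four bonds change as drawn. C6-C8 breaks and C9-H9 breaks. C8-C7 forms. Its two atoms and the ester oxygen then make up a ring of three atoms in the product. O1-H9 forms, which leaves C7 with two hydroxyl groups. C6-C9 rises to a double bond in the propene, and C7-O1 drops to a single bond. The reacting atoms H9, C9, C6, C8, C7 and O1 make a ring of six atoms at the transition state.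

What would one expect from this alone? The forecaster judged that the small ring with its two hydroxyl groups has nothing to stabilise it and that the carbonate carbon gives up its carbonyl character. It reasoned that the products should therefore lie high above the reactant, so the transition state should be late and the barrier very high. The forecaster argued that the heavy atoms must rearrange before O1 could be placed to take up the hydrogen. It expected C6-C8 to change before C9-H9, and it expected a path over one transition state in two stages, skeleton and then hydrogen transfer.

Now along the path. Two conventions come before the numbers: unless something else is named, an energy here is an electronic energy at B3LYP-D3(BJ)/def2-SVP in the gas phase, and a barrier is counted from the minimum at the reactant end of the path; and the bond orders are of Wiberg's kind, in the IAO basis.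

Look at the carbon skeleton and at the hydrogen on the reactant side of the stretch: at 23% of the stretch of the path in which the bonds change the electronic energy at B3LYP-D3(BJ)/def2-SVP in the gas phase is 70.0 kcal/mol above the minimum at the reactant end of the path, with C8-C7 at 2.04 Å (bond order 0.09), O1-H9 at 1.78 Å (0.05), C6-C8 at 2.05 Å (0.84), C9-H9 at 1.10 Å (0.89).

The next thing to look at is the top of the profile. The calculation gives a barrier of 104.1 kcal/mol in electronic energy above the minimum at the reactant end of the path at B3LYP-D3(BJ)/def2-SVP in the gas phase. On the same geometry the second level gives a barrier of 108.1 kcal/mol in electronic energy above the minimum at the reactant end of the path at ωB97M-V/def2-TZVP//B3LYP-D3(BJ)/def2-SVP in the gas phase. On the height: the blind forecast of 85.0 kcal/mol for the barrier in electronic energy above the minimum at the reactant end of the path at B3LYP-D3(BJ)/def2-SVP in the gas phase came out 19.1 kcal/mol too low.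

Where does this top lie? As the calculation has it, the transition state lies at 70% of the stretch of the path in which the bonds change. On the position: the blind forecast that the transition state would be late does not hold: judged by how far the bond changes have come, the transition state is central.

How far are the four bonds there? In the calculation, at the transition state, C6-C8 is further along than C9-H9, and C8-C7 is further along than O1-H9 at the transition state.

Just beyond the top the place to watch is H9 between C9 and O1, beside the closing ring: at 75% of the stretch of the path in which the bonds change the electronic energy at B3LYP-D3(BJ)/def2-SVP in the gas phase is 102.7 kcal/mol above the minimum at the reactant end of the path, with C8-C7 at 1.65 Å (bond order 0.69), O1-H9 at 1.24 Å (0.45), C6-C8 at 2.37 Å (0.21), C9-H9 at 1.36 Å (0.41).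

Do the bonds change one after the other? On the sequence: the blind forecast that C6-C8 would change before C9-H9 along the path has the numbers leaning in its favour: they put C6-C8 ahead, though not by enough on every measure for a firm call. On the shape of the path: the forecast that the path would run in two stages does not hold: the path has a single stage.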